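In `c1c[n:8]cc(C2CC2)c1` the ring nitrogen N8 bears no substituent, and a cyclopropyl group stands on the ring one carbon removed from it. In `C[C:6]1(C(F)(F)F)[O:7][O:1]1` a three-membered ring holds C6, O7 and O1, with O7 bonded to O1, and C6 also bears a methyl group and a trifluoromethyl group. The reaction as drawn is `c1cc(C2CC2)c[n:8]c1.C[C:6]1(C(F)(F)F)[O:7][O:1]1>>c1cc(C2CC2)c[n+:8]([O-:7])c1.C[C:6](C(F)(F)F)=[O:1]`. As drawn, from left to right, this step is an oxidation of a pyridine at nitrogen to its N-oxide by a dioxirane. N8-O7 forms, O7-O1 breaks and O7-C6 breaks, so O7 ends on N8 in `[O-][n+]1cccc(C2CC2)c1`, and O1 stays on C6 in `C[C:6](=[O:1])C(F)(F)F`. O1-C6 rises to a double bond.

The forecaster reasoned that the lone pair of N8 would attack O7 as a good nucleophile. It thought that the cyclopropyl group would slightly enrich N8. The trifluoromethyl group on C6 should make O7 electron-poor and weaken O7-O1. The forecaster expected N8-O7 to lead because the nucleophile should be strong and O7-O1 should already be polarized. It concluded that the transition state would come early, with the new bond partly made and O7-O1 only beginning to stretch. A strongly exothermic reaction should point the same way. The forecaster pictured one transition state with two stages: the oxygen transfer, then the collapse of C6 to the carbonyl. It expected O7-C6 to break only in that second stage. The forecaster judged the barrier from the strength of the nucleophile and the activation of the dioxirane.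

The atoms to watch along the path are N8, O7, O1 and C6. Unless the sentence names something else, read every energy as electronic energy at B3LYP-D3(BJ)/def2-SVP in the gas phase and every barrier as measured from the complex of the two partners. The bond orders are of Wiberg's kind, in the IAO basis and the charges are IAO charges. 3% into the stretch of the path in which the bonds change, the electronic energy at B3LYP-D3(BJ)/def2-SVP in the gas phase stands at 3.4 kcal/mol above the complex of the two partners; N8-O7 is 2.26 Å long (bond order 0.10), O7-O1 is 1.57 Å long (0.86), O7-C6 is 1.37 Å long (0.95). Where does the transition state lie? The transition state comes at 35% of the stretch of the path in which the bonds change. O7 is the atom to follow here, and in the calculation 35% into the stretch of the path in which the bonds change, the electronic energy at B3LYP-D3(BJ)/def2-SVP in the gas phase stands at 7.5 kcal/mol above the complex of the two partners; N8-O7 is 1.84 Å long (bond order 0.46), O7-O1 is 1.90 Å long (0.48), O7-C6 is 1.43 Å long (0.86). O7-O1 is thus further stretched at the transition state than the forecaster expected.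

For the height of the climb, the calculation gives a barrier of 17.0 kcal/mol above the complex of the two partners, in electronic energy at ωB97M-V/def2-TZVP//B3LYP-D3(BJ)/def2-SVP in the gas phase. The path itself has a barrier of 7.5 kcal/mol above the complex of the two partners, in electronic energy at B3LYP-D3(BJ)/def2-SVP in the gas phase. The blind forecast of 12.0 kcal/mol for the barrier in electronic energy above the complex of the two partners at B3LYP-D3(BJ)/def2-SVP in the gas phase came out 4.5 kcal/mol too high. On the position of the saddle point, the blind forecast that the transition state would be early holds: early or late is judged here by the bond orders: on average the three forming and breaking bonds have come 32% of their way at the transition state (early under 40%, late over 60%), which makes it early; the place on the way, in per cent of the stretch, is a second measure.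

Do the bonds change together or one after the other? Along the path O7-O1 changes before O7-C6. For N8-O7 and O7-O1, the blind forecast that N8-O7 would change before O7-O1 along the path stays open: the calculation does not settle it. The forecast that the path would run in two stages does not hold: the path has a single stage.

The point at 35% of the stretch of the path in which the bonds change is not the path's end: its energy stands 45.4 kcal/mol above the minimum at the product end of the path. The step has a reaction energy that comes to -37.9 kcal/mol between the minima at the two ends of the path, in electronic energy at B3LYP-D3(BJ)/def2-SVP in the gas phase.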